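I start with the drawing: `COC(=O)[N-:8][N+:5](C)=[CH2:6].c1cc([C:7]#[CH:4])ccn1>>COC(=O)[N:8]1[N:5](C)[CH2:6][C:7](c2ccncc2)=[CH:4]1`. N8 carries the ester group and a formal negative charge. N5 carries a methyl group and a formal positive charge. N5 is double-bonded to C6, a methylene end. In the other molecule, C4 is the terminal alkyne carbon with its one hydrogen, and C7 bears the pyridine ring.

As drawn, from left to right, this step is a 1,3-dipolar cycloaddition of an azomethine imine to an alkyne.

Partner A is `[CH2:6]=[N+:5](C)[N-:8]C(=O)OC`, which bears N5, C6 and N8, and partner B is `[CH:4]#[C:7]c1ccncc1`, which bears C4 and C7.

Now I count the changes. C6-C7 forms. N8-C4 forms. C6-N5 drops to a single bond. C7-C4 goes from a triple to a double bond as drawn. The product has a five-membered ring. I commit to that bookkeeping and move on.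

What should the structures lead to? The forecaster reasoned that N8 would stay the electron-rich end of the dipole despite the ester group. It reasoned that the pyridine ring on C7 would draw electron density away and leave C4 the more electrophilic carbon. The forecaster concluded that N8-C4 would be further along than C6-C7 at the transition state. It thought the substituent on C7 and the partly cationic character of C6 should hold C6-C7 back. The forecaster guessed a short N8-C4 and a noticeably longer C6-C7. For the barrier, the forecaster reasoned that the ester group would stabilize the dipole and raise the climb. It argued that the pyridine ring should narrow the frontier gap and lower the climb again. It concluded with one figure for the barrier.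

Now I look at the geometry. The optimised structure has C6-C7 at 2.29 Å and N8-C4 at 2.17 Å at the transition state. The forecast of 2.35 Å for C6-C7 was 0.06 Å too long, which counts as a hit. Turning to the nitrogen end, the forecast of 2.15 Å for N8-C4 was 0.02 Å too short, which counts as a hit. The product end supplies the yardstick, with C6-C7 measuring 1.52 Å at the product end of the path and N8-C4 measuring 1.39 Å.

Next I want bond orders, and the bond orders are of Wiberg's kind, in the IAO basis and the charges are IAO charges, at B3LYP-D3(BJ)/def2-SVP. The computed saddle point carries C6-C7 with a bond order of 0.28 at the transition state and N8-C4 with a bond order of 0.30. C6-C7 has covered 27% of the way to its product bond order. N8-C4 has covered 27% of the way to its product bond order. The blind forecast that N8-C4 would be further along than C6-C7 at the transition state does not hold: at the transition state, C6-C7 and N8-C4 are about equally far along. For the two multiple bonds, I read C6-N5 with a bond order of 1.44 at the transition state and C7-C4 with a bond order of 2.47. Where does this point lie on the path? This is an early transition state.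

Now the energies. Unless something else is named, an energy here is an electronic energy at B3LYP-D3(BJ)/def2-TZVP on geometries from B3LYP-D3(BJ)/def2-SVP in the gas phase and a barrier is counted from the separated molecules. The climb comes out as a barrier of 8.0 kcal/mol in electronic energy above the separated molecules at B3LYP-D3(BJ)/def2-TZVP//B3LYP-D3(BJ)/def2-SVP in the gas phase. On the height, the blind forecast of 13.0 kcal/mol for the barrier in electronic energy above the separated molecules at B3LYP-D3(BJ)/def2-TZVP//B3LYP-D3(BJ)/def2-SVP in the gas phase was 5.0 kcal/mol too high.

What does it cost to bend each partner into shape? The electronic distortion energy of partner A at B3LYP-D3(BJ)/def2-SVP in the gas phase, 13.4 kcal/mol, is larger than that of partner B, 8.9 kcal/mol. I set that cost against what the partners get back. The 13.4 kcal/mol of electronic energy to distort partner A, the 8.9 kcal/mol of electronic energy to distort partner B and the electronic interaction energy of -17.8 kcal/mol between them add up to the barrier of 4.5 kcal/mol in electronic energy above the separated molecules at B3LYP-D3(BJ)/def2-SVP in the gas phase.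

One question remains: where does the step end? It ends with a -58.4 kcal/mol reaction energy in electronic energy between the separate, relaxed molecules of the two sides at B3LYP-D3(BJ)/def2-TZVP//B3LYP-D3(BJ)/def2-SVP in the gas phase.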